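`C/[N:7]=[CH:9]/[N-:2][N+:6]#[C:3]c1cccc(C#N)c1`

Look at the drawing and you can see a methyl group on N7 and, at the other end of the chain, a meta-cyanophenyl group on C3: `C/[N:7]=[CH:9]/[N-:2][N+:6]#[C:3]c1cccc(C#N)c1>>C[n:7]1[cH:9][n:2][n:6][c:3]1-c1cccc(C#N)c1`. The step drawn here, read from left to right, is a ring closure of an N-imidoyl nitrile imine to a 4H-1,2,4-triazole. What is the molecule on the left? It is an open chain of five atoms, running N7, C9, N2, N6, C3, and it carries two formal charges, minus on N2 and plus on N6, so it is neutral overall. And the molecule on the right? It is a five-membered ring of three nitrogens and two carbons, and you will find no formal charge anywhere on it. Which bond is new? C3-N7 forms, and that one bond closes the ring by joining the two ends of the chain. Which bonds are gone? As drawn, none breaks. What happens to the bonds in between? Write the ring with alternating single and double bonds and you can read them off: C9-N7 drops to a single bond, N2-C9 rises to a double bond, and C3-N6, a triple bond on the left, is a double bond on the right. Both formal charges are gone on the product side. The level is B3LYP-D3(BJ)/def2-SVP in the gas phase, for geometries and harmonic frequencies too; both reaction energies are differences between the reactant and the product, each at its lowest located minimum, product side less reactant side; in this class one molecule becomes another. For this step the calculation gives a reaction energy of -53.4 kcal/mol in electronic energy and of -50.9 kcal/mol with zero-point energy: its correction is +2.5 kcal/mol. Every vibration keeps some energy even at absolute zero, its zero-point energy, and the correction is the change of that energy; no molecule is gained or lost here, so the correction reflects stiffer or softer vibrations, not more or fewer of them. For the 17,607 computed steps of whatever class in which one molecule becomes another, the largest with 26 non-hydrogen atoms, the corrections have 0.0 kcal/mol as their median, and four in five of them lie from -0.9 kcal/mol to +1.9 kcal/mol; for a step whose class is not counted, that gives the rule by the count of molecules: the electronic reaction energy as it stands, margin 1.9 kcal/mol. Counting this class alone, 65 steps give a median correction of +2.4 kcal/mol, four in five between +2.1 kcal/mol and +2.7 kcal/mol; the step told here stands inside that range. On a further step of the class the estimate of the reaction energy with zero-point energy is its electronic reaction energy plus 2.4 kcal/mol, with a margin of 0.3 kcal/mol, that range's farthest reach from its median, which covers at least four in five of the counted steps; such a margin covers the correction alone and says nothing of how accurate either reaction energy is. Worked on this step, the rule by the count of molecules keeps -53.4 kcal/mol; the calculation has -50.9 kcal/mol; the two lie 2.5 kcal/mol apart, outside the count's margin of 1.9 kcal/mol. By the class's median, -53.4 kcal/mol plus 2.4 kcal/mol, the estimate for this step is -51.0 kcal/mol: a gap of 0.1 kcal/mol to the computed -50.9 kcal/mol, inside the class's margin of 0.3 kcal/mol; the nearer estimate is the class's. This step's electronic reaction energy is better taken from ωB97M-V/def2-TZVP, which on the same geometries gives -62.2 kcal/mol.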